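Given `O=[S:1]1(=O)[CH2:2][CH:6]=[CH:4][C:10](c2ccc(C(F)(F)F)cc2)=[CH:9][CH2:3]1>>O=[S:1]=O.FC(F)(F)c1ccc(/[C:10](=[CH:4]/[CH:6]=[CH2:2])[CH:9]=[CH2:3])cc1`, which bonds have to break and which have to be made, beginning with C2-S1 and C3-S1, and how high is the barrier of this step?

The step drawn here, read from left to right, is a cheletropic loss of sulfur dioxide from a 2,7-dihydrothiepine 1,1-dioxide to a hexa-1,3,5-triene whose middle double bond is cis along the chain.

Let us take the two breaking bonds, C2-S1 and C3-S1, as our starting point: they are the two bonds that hold sulfur in the ring, and the drawing shows no pair of separate atoms becoming newly bonded. Now look at the reactant as drawn. It is a seven-membered ring made of S1, C2, C6, C4, C10, C9 and C3. S1 carries two doubly bonded oxygens and is joined to C2 and C3. Each of C2 and C3 is a methylene carbon with two hydrogens. C6 and C4 share one ring double bond, and each bears one hydrogen. C10 and C9 share the other ring double bond. C9 bears one hydrogen, and C10 bears a benzene ring with a trifluoromethyl group in the para position. Between these two double bonds lies the single bond C4-C10.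

In the products, S1 stands apart with its two oxygens as sulfur dioxide, and the six carbons form an open chain with C2 and C3 as its methylene ends. C2-C6, C4-C10 and C9-C3 each rise to a double bond, while C6-C4 and C10-C9 each drop to a single bond. The aryl-bearing C10 now belongs to the middle double bond of the triene.

In this class one molecule passes through the saddle point; level, geometries and harmonic frequencies: B3LYP-D3(BJ)/def2-SVP; an ideal gas, 298.15 K, 1 atm; barriers count from the reactant at its lowest located minimum. Zero-point energy, thermal enthalpy and entropy all change on the way up; the first two changes, and minus the temperature times the third, make the electronic barrier a free energy of activation. The electronic barrier of this step, 23.0 kcal/mol, becomes 18.4 kcal/mol in free energy: the correction amounts to -4.6 kcal/mol. 109 of this class's steps give a median correction of -4.0 kcal/mol; their middle four fifths span -4.7 kcal/mol to -3.1 kcal/mol; the step told here lies inside that range. For a further step of the class: its electronic barrier less 4.0 kcal/mol, margin 0.9 kcal/mol: enough in at least four of five counted steps. Applied here the rule yields 19.0 kcal/mol, the calculation 18.4 kcal/mol; that leaves 0.6 kcal/mol, which is inside the margin. This step's electronic barrier is better taken from ωB97M-V/def2-TZVP, which on the same geometries gives 39.7 kcal/mol.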